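`C/[CH:3]=[CH:4]/[CH-:2][N+:9]#[C:5]c1ccccc1`

The open chain carries a methyl group on C3 and a phenyl group on C5. C3 and C4 share a carbon-carbon double bond. C4 is joined to C2, the carbon with the formal negative charge. C2 is bonded to N9, which bears the formal positive charge and a triple bond to C5, so the methyl-bearing end and the phenyl-bearing end lie at the two ends of a five-atom chain. Which bonds must change to join those two ends?

The step as drawn is `C/[CH:3]=[CH:4]/[CH-:2][N+:9]#[C:5]c1ccccc1>>C[C@@H:3]1[CH:4]=[CH:2][N:9]=[C:5]1c1ccccc1`. The step drawn here, read from left to right, is a 1,5-electrocyclisation of a C-vinyl nitrile ylide.

C5-C3 forms and closes the ring. C4-C3 drops to a single bond, C2-C4 rises to a double bond, and C5-N9 drops from a triple to a double bond. The ring of the product has five atoms, C3, C4, C2, N9 and C5, and the drawn product carries no formal charges.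

The saddle point and the minima on both sides were optimised at B3LYP-D3(BJ)/def2-SVP, and every other level here is a single point on those structures. How high is the barrier on these structures, and how far does it differ from level to level? What is the reaction energy at each level? Unless something else is named, an energy here is an electronic energy at B3LYP-D3(BJ)/def2-SVP in the gas phase and a barrier is counted from the reactant at its lowest located minimum.

Three single-point levels stand beside the geometry's own, and the shift in the barrier comes first. For the initial single point, with B3LYP-D3(BJ)/def2-SVP as the reference, ωB97X-D/6-311+G(d,p)//B3LYP-D3(BJ)/def2-SVP gives a barrier, counted from the reactant at its lowest located minimum, that is 1.5 kcal/mol lower, in electronic energy in the gas phase. With the basis set changed, with B3LYP-D3(BJ)/def2-SVP as the reference, ωB97X-D/def2-TZVP//B3LYP-D3(BJ)/def2-SVP moves the barrier, counted from the reactant at its lowest located minimum, by no more than 0.8 kcal/mol, in electronic energy in the gas phase: the two values count as about the same. For the third single point, with B3LYP-D3(BJ)/def2-SVP as the reference, ωB97M-V/def2-TZVP//B3LYP-D3(BJ)/def2-SVP gives a barrier, counted from the reactant at its lowest located minimum, that is 2.8 kcal/mol lower, in electronic energy in the gas phase.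

What, then, are the barriers themselves? The calculation puts the step at a barrier of 12.0 kcal/mol in electronic energy above the reactant at its lowest located minimum at B3LYP-D3(BJ)/def2-SVP in the gas phase. The initial single point has a barrier of 10.5 kcal/mol in electronic energy above the reactant at its lowest located minimum at ωB97X-D/6-311+G(d,p)//B3LYP-D3(BJ)/def2-SVP in the gas phase. Next comes a barrier of 11.2 kcal/mol in electronic energy above the reactant at its lowest located minimum at ωB97X-D/def2-TZVP//B3LYP-D3(BJ)/def2-SVP in the gas phase. The third single point has a barrier of 9.2 kcal/mol in electronic energy above the reactant at its lowest located minimum at ωB97M-V/def2-TZVP//B3LYP-D3(BJ)/def2-SVP in the gas phase.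

Now the reaction energies, from the open chain to the ring, in the same order of levels. The geometry's own level has a -39.2 kcal/mol reaction energy in electronic energy between the reactant and the product, each at its lowest located minimum at B3LYP-D3(BJ)/def2-SVP in the gas phase. The initial single point has a -47.2 kcal/mol reaction energy in electronic energy between the reactant and the product, each at its lowest located minimum at ωB97X-D/6-311+G(d,p)//B3LYP-D3(BJ)/def2-SVP in the gas phase. Next comes a -45.9 kcal/mol reaction energy in electronic energy between the reactant and the product, each at its lowest located minimum at ωB97X-D/def2-TZVP//B3LYP-D3(BJ)/def2-SVP in the gas phase. The third single point has a -48.5 kcal/mol reaction energy in electronic energy between the reactant and the product, each at its lowest located minimum at ωB97M-V/def2-TZVP//B3LYP-D3(BJ)/def2-SVP in the gas phase.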